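In `[CH2:8]=[N+:9]=[N-:6].CCO[C:2]#[CH:3]>>CCO[C:2]1=[CH:3][CH2:8][N:9]=[N:6]1`, an ethoxy group sits on C2 of the triple bond, C3 next to it bears one hydrogen, and the methylene end C8 of the diazo unit bears two hydrogens. The new bonds C8-C3 and N6-C2 close a ring of five atoms, C8-N9 drops to a single bond, and C3-C2 drops to a double bond. The step drawn here, read from left to right, is a 1,3-dipolar cycloaddition of a diazo compound to an alkyne. The forecaster reasoned that the diazo unit would attack through its carbon end. It thought that the ethoxy oxygen would feed electrons into the triple bond, and it judged that this pairing of partners would be electronically mismatched. Both the alkyne and the dipole would have to bend on the way to the transition state. The forecaster reasoned that this distortion would be the main cost of the barrier, and it expected only a modest gain from orbital interaction. For the overall energy, the forecaster argued that consuming the triple bond and the cumulated dipole to make two new sigma bonds should send the step downhill. The ethoxy group on C2 would end up conjugated with the new ring double bond, and that should add some stabilisation to the product. The forecaster assumed that the five-membered ring would cost little.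

For the energies that come next, unless something else is named, barriers are counted from the separated molecules and given in electronic energy, in the gas phase, at ωB97M-V/def2-TZVP//B3LYP-D3(BJ)/def2-SVP. The calculation finds a barrier that comes to 18.2 kcal/mol in electronic energy above the separated molecules at ωB97M-V/def2-TZVP//B3LYP-D3(BJ)/def2-SVP in the gas phase. As to the climb itself, the blind forecast of 16.0 kcal/mol for the barrier in electronic energy above the separated molecules at ωB97M-V/def2-TZVP//B3LYP-D3(BJ)/def2-SVP in the gas phase turned out 2.2 kcal/mol too low. The level is the next thing to vary. One set of structures, the saddle point and the minima on both sides as optimised at B3LYP-D3(BJ)/def2-SVP, gives a barrier in electronic energy above the separated molecules in the gas phase of 14.0 kcal/mol at B3LYP-D3(BJ)/def2-SVP, 17.5 kcal/mol at B3LYP/6-31G(d), 12.6 kcal/mol at B3LYP-D3(BJ)/6-31G(d), 15.5 kcal/mol at PBE0-D3(BJ)/def2-TZVP and 18.2 kcal/mol at ωB97M-V/def2-TZVP. Set against the level of the geometries, going from B3LYP-D3(BJ)/def2-SVP to B3LYP/6-31G(d)//B3LYP-D3(BJ)/def2-SVP, in electronic energy in the gas phase, raises the barrier, counted from the separated molecules, by 3.5 kcal/mol. In a second comparison, going from B3LYP-D3(BJ)/def2-SVP to B3LYP-D3(BJ)/6-31G(d)//B3LYP-D3(BJ)/def2-SVP, in electronic energy in the gas phase, lowers the barrier, counted from the separated molecules, by 1.4 kcal/mol. In a third, going from B3LYP-D3(BJ)/def2-SVP to PBE0-D3(BJ)/def2-TZVP//B3LYP-D3(BJ)/def2-SVP, in electronic energy in the gas phase, raises the barrier, counted from the separated molecules, by 1.5 kcal/mol.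

Where the step leads comes last. The path ends with a -62.7 kcal/mol reaction energy in electronic energy between the minima at the two ends of the path at ωB97M-V/def2-TZVP//B3LYP-D3(BJ)/def2-SVP in the gas phase. The same minima give a -59.4 kcal/mol reaction energy in electronic energy between the minima at the two ends of the path at B3LYP-D3(BJ)/def2-SVP in the gas phase. The two sides also have a -66.0 kcal/mol reaction energy in electronic energy between the separate, relaxed molecules of the two sides at ωB97M-V/def2-TZVP//B3LYP-D3(BJ)/def2-SVP in the gas phase. The blind forecast of -55.0 kcal/mol for the reaction energy in electronic energy between the separate, relaxed molecules of the two sides at ωB97M-V/def2-TZVP//B3LYP-D3(BJ)/def2-SVP in the gas phase turned out 11.0 kcal/mol too high.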